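What number should I quote as the barrier of this step, when several different ones get quoted for the same saddle point?

Start with the drawing: `CO[c:5]1o[cH:8][cH:3][cH:2]1.COC(OC)[CH:9]=[O:6]>>COC(OC)[C@H:9]1[C@@:5]2(OC)O[C@H:8]([CH:3]=[CH:2]2)[O:6]1`. C5 of the five-membered furan ring carries a methoxy group and is bonded to the ring oxygen. C8, at the other side of that oxygen, carries only hydrogen. C9 is an aldehyde carbon, double-bonded to O6, and the carbon next to it bears two methoxy groups.

Two bonds form, C5-C9 and C8-O6. C2-C3 rises to a double bond, and C9-O6 drops to a single bond. As drawn, from left to right, this step is a hetero-Diels-Alder reaction of a diene with a heterodienophile. The transition state is exo, and its reacting atoms form a ring of six atoms.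

The forecaster mistakenly reasoned that the methoxy group on C5 would make the ring electron rich at the end that attacks the carbonyl carbon, when in fact that group makes the far end, C8, the nucleophilic one. It reasoned that the dimethoxy carbon would pull density from C9 and make it a good acceptor. It expected the two new bonds to form unevenly, with C5-C9 ahead of C8-O6. It reasoned that this unevenness would lower the barrier. For the reaction energy, the forecaster reasoned that the ring would pay for its lost stabilisation and for the new bicyclic skeleton. It expected the change of the carbonyl pi bond into a sigma bond to win part of that back. It expected a step that releases energy on balance.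

Now for the height itself. Unless something else is named, barriers are counted from the separated molecules and given in electronic energy, in the gas phase, at ωB97M-V/def2-TZVP//B3LYP-D3(BJ)/def2-SVP. The calculation gives a 21.9 kcal/mol barrier above the separated molecules, in electronic energy at ωB97M-V/def2-TZVP//B3LYP-D3(BJ)/def2-SVP in the gas phase. The blind forecast of 21.0 kcal/mol for the barrier in electronic energy above the separated molecules at ωB97M-V/def2-TZVP//B3LYP-D3(BJ)/def2-SVP in the gas phase was 0.9 kcal/mol too low, which counts as a hit.

Keep the saddle point and change the kind of energy. Zero-point energy comes in with a 23.7 kcal/mol barrier above the separated molecules, in electronic energy with zero-point energy at ωB97M-V/def2-TZVP//B3LYP-D3(BJ)/def2-SVP in the gas phase. Enthalpy brings a 22.8 kcal/mol barrier above the separated molecules, in enthalpy at ωB97M-V/def2-TZVP//B3LYP-D3(BJ)/def2-SVP in the gas phase. Free energy comes out as a 38.0 kcal/mol barrier above the separated molecules, in free energy (harmonic, 1 atm) at ωB97M-V/def2-TZVP//B3LYP-D3(BJ)/def2-SVP in the gas phase.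

The treatment of low modes after Grimme places each vibration's entropy between that of a harmonic oscillator and that of a free rotor, the softer vibrations nearer the rotor, while zero-point energy and enthalpy stay harmonic. With it the step shows a 38.3 kcal/mol barrier above the separated molecules, in free energy (low modes after Grimme, 1 atm) at ωB97M-V/def2-TZVP//B3LYP-D3(BJ)/def2-SVP in the gas phase. The standard state comes next: the harmonic treatment yields a 36.1 kcal/mol barrier above the separated molecules, in free energy (harmonic, 1 M) at ωB97M-V/def2-TZVP//B3LYP-D3(BJ)/def2-SVP in the gas phase, and the low-mode treatment yields a 36.4 kcal/mol barrier above the separated molecules, in free energy (low modes after Grimme, 1 M) at ωB97M-V/def2-TZVP//B3LYP-D3(BJ)/def2-SVP in the gas phase.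

Now hold the geometries fixed and change the method. One set of structures, the saddle point and the minima on both sides as optimised at B3LYP-D3(BJ)/def2-SVP, gives a barrier in electronic energy above the separated molecules in the gas phase of 19.4 kcal/mol at B3LYP-D3(BJ)/def2-SVP, 18.4 kcal/mol at M06-2X/6-31G(d), 23.1 kcal/mol at M06-2X/def2-TZVP, 19.7 kcal/mol at PBE0-D3(BJ)/def2-TZVP and 21.9 kcal/mol at ωB97M-V/def2-TZVP. Each method can also be set beside the one that made the geometries. With B3LYP-D3(BJ)/def2-SVP as the reference, M06-2X/6-31G(d)//B3LYP-D3(BJ)/def2-SVP moves the barrier, counted from the separated molecules, by no more than 1.0 kcal/mol, in electronic energy in the gas phase: the two values count as about the same. Next, with B3LYP-D3(BJ)/def2-SVP as the reference, M06-2X/def2-TZVP//B3LYP-D3(BJ)/def2-SVP gives a barrier, counted from the separated molecules, that is 3.7 kcal/mol higher, in electronic energy in the gas phase. Likewise, with B3LYP-D3(BJ)/def2-SVP as the reference, PBE0-D3(BJ)/def2-TZVP//B3LYP-D3(BJ)/def2-SVP moves the barrier, counted from the separated molecules, by no more than 0.3 kcal/mol, in electronic energy in the gas phase: the two values count as about the same.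

Where does the step lead? The path ends with a 4.1 kcal/mol reaction energy between the minima at the two ends of the path, in electronic energy at ωB97M-V/def2-TZVP//B3LYP-D3(BJ)/def2-SVP in the gas phase. The same path shows a 10.0 kcal/mol reaction energy between the minima at the two ends of the path, in electronic energy at B3LYP-D3(BJ)/def2-SVP in the gas phase. The separate molecules show a -3.3 kcal/mol reaction energy between the separate, relaxed molecules of the two sides, in electronic energy at ωB97M-V/def2-TZVP//B3LYP-D3(BJ)/def2-SVP in the gas phase. The blind forecast of -9.0 kcal/mol for the reaction energy in electronic energy between the separate, relaxed molecules of the two sides at ωB97M-V/def2-TZVP//B3LYP-D3(BJ)/def2-SVP in the gas phase was 5.7 kcal/mol too low.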